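Notes to self on a forecast-versus-calculation case. What the forecaster could see: the two drawn structures, `C[C:4](=[CH2:5])[O:1][CH2:8]/[CH:3]=[CH:6]/C#N` going to `C[C:4]([CH2:5][C@H:6](C#N)[CH:3]=[CH2:8])=[O:1]`, the bonds that change, the boat shape of the saddle point, and the method and medium. What stayed hidden from it: every energy, length and bond order of the calculation.

Reading the structures myself. O1 links two pieces. On one side sits C4, which carries a methyl group and is doubly bonded to the methylene C5. On the other side sits the methylene C8, then C3, then C6, and C6 bears the cyano group. C5-C6 forms. O1-C8 breaks. In the drawn product C4-O1 rises to a double bond, and C8-C3 rises to a double bond as well. C5-C4 drops to a single bond, and C3-C6 drops to a single bond. The reacting atoms O1, C4, C5, C6, C3 and C8 form a ring of six atoms in a boat.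

Now the forecast. The forecaster reasoned that everything happens in one cyclic event with no charged species and no intermediate. It thought the boat should cost extra energy against a chair because of eclipsing along the two changing bonds and a closer approach of the two carbons that do not bond. The forecaster argued that the methyl group on C4 would help the developing carbonyl. It reasoned that the cyano group on C6 would take up electron density at the carbon where the new bond is made, so that bond formation should be slightly more advanced and the barrier a little reduced. The forecaster judged the barrier by weighing these two helps against the boat penalty. For the geometry, the forecaster pictured a long forming carbon-carbon distance, and it expected the breaking carbon-oxygen bond to be stretched past a single bond but to stay shorter than the forming one. It assumed that the cyano group would pull the carbon-carbon distance in somewhat. The forecaster thought bond making and bond breaking would be about equally advanced and the heat of reaction small, so it expected a central transition state.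

On to the calculation, geometry first. The optimised saddle point has a single imaginary frequency of 411i cm-1. For the forming bond it has C5-C6 at 2.42 Å at the transition state, on the way to C5-C6 at 1.54 Å at the product end of the path. The blind forecast of 2.25 Å for C5-C6 at the transition state is 0.17 Å shorter than the calculated value. The ether bond starts with O1-C8 at 1.41 Å at the reactant end of the path and the saddle point has O1-C8 at 1.97 Å at the transition state. About this second distance: the forecast of 2.00 Å for O1-C8 is 0.03 Å longer than the calculated value and counts as a hit.

How high is the climb? A note on conventions before any energy: what follows is free energy (harmonic, 1 M) at ωB97M-V/def2-TZVP on geometries from B3LYP-D3(BJ)/def2-SVP in the gas phase wherever nothing else is named, with each barrier counted from the minimum at the reactant end of the path. The reaction comes out with a reaction energy of -16.1 kcal/mol in free energy (harmonic, 1 M) between the minima at the two ends of the path at ωB97M-V/def2-TZVP//B3LYP-D3(BJ)/def2-SVP in the gas phase. At this level the product lies further downhill than the forecaster's guess of a small heat of reaction would suggest. To get there the molecule has to pass a 35.7 kcal/mol barrier in free energy (harmonic, 1 M) above the minimum at the reactant end of the path at ωB97M-V/def2-TZVP//B3LYP-D3(BJ)/def2-SVP in the gas phase. The blind forecast of 31.0 kcal/mol for the barrier in free energy (harmonic, 1 M) above the minimum at the reactant end of the path at ωB97M-V/def2-TZVP//B3LYP-D3(BJ)/def2-SVP in the gas phase lies 4.7 kcal/mol under the calculated value.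

Last question: how far along are the bonds at the saddle point? Definitions for this part: by bond order is meant the Wiberg bond order in the IAO basis, by charge the IAO charge, at B3LYP-D3(BJ)/def2-SVP. The two changing sigma bonds show a C5-C6 bond order of 0.28 at the transition state and an O1-C8 bond order of 0.40. In terms of progress, C5-C6 has covered 29% of the way to its product bond order, while O1-C8 has covered 59% of the way to its product bond order. By this measure bond breaking is ahead of bond making, against the forecaster's guess that the two would be about equally advanced. On average the two forming and breaking bonds stand at 44% of their change in bond order. As to where that places the saddle point on the path, the blind forecast that the transition state would be central holds: the transition state is central.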